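Two bonds have to be made in `COC(=O)C[N+:8](=[CH2:3])[O-:2].COC(=O)[CH:5]=[CH2:4]>>COC(=O)C[N:8]1[CH2:3][C@@H:5](C(=O)OC)[CH2:4][O:2]1`: C3-C5 and O2-C4. None is drawn as breaking: C3-N8 drops to a single bond and C5-C4 drops to a single bond, while N8-O2 is drawn single on both sides. As drawn, from left to right, this step is a 1,3-dipolar cycloaddition of a nitrone to an alkene.

In the partner `[CH2:3]=[N+:8]([O-:2])CC(=O)OC`, N8 carries the formal positive charge and O2, bonded to it, the formal negative charge. C3 is a methylene end joined to N8 by the double bond, and the third substituent on N8 is a methylene group bearing an ester group. In the other partner, `[CH2:4]=[CH:5]C(=O)OC`, C5 bears the ester group and C4 is the methylene end of the double bond. Each end of the three-atom unit C3, N8, O2 thus meets one end of the alkene: C3 goes to C5 and O2 goes to C4. The result, `COC(=O)C[N:8]1[CH2:3][C@@H:5](C(=O)OC)[CH2:4][O:2]1`, contains a ring of five atoms, N8, C3, C5, C4 and O2, with the ester group on C5 and the side chain on N8 drawn unchanged. The transition state of this step is exo, with the carbonyl group of the ester on C5 s-cis to the C5-C4 double bond.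

Along the path, unless something else is named, an energy here is an electronic energy at B3LYP-D3(BJ)/def2-SVP in the gas phase and a barrier is counted from the complex of the two partners. By bond order is meant the Wiberg bond order in the IAO basis, by charge the IAO charge. The atoms to read are C3 with C5 and O2 with C4. 3% of the way along the stretch of the path in which the bonds change, the electronic energy at B3LYP-D3(BJ)/def2-SVP in the gas phase lies 1.9 kcal/mol above the complex of the two partners; C3-C5 measures 2.80 Å (bond order 0.06), O2-C4 measures 2.43 Å (0.11). The path runs in one stage.

Where does the transition state lie? 48% of the stretch of the path in which the bonds change lies before the transition state. How high does it stand? The climb in the calculation comes out as a barrier of 8.0 kcal/mol in electronic energy above the complex of the two partners at B3LYP-D3(BJ)/def2-SVP in the gas phase. Beside it stands a barrier of 10.1 kcal/mol in electronic energy above the complex of the two partners at ωB97M-V/def2-TZVP//B3LYP-D3(BJ)/def2-SVP in the gas phase. How far have the two forming bonds come at the transition state? At the transition state the two forming bonds stand, on average, at 37% of their change in bond order; under 40% counts as early and over 60% as late, so it is early; the per cent of the stretch measures something else, the place on the way.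

Past the transition state, the atoms to read are again C3, C5, O2 and C4. 73% of the way along the stretch of the path in which the bonds change, the electronic energy at B3LYP-D3(BJ)/def2-SVP in the gas phase lies 0.8 kcal/mol above the complex of the two partners; C3-C5 measures 2.00 Å (bond order 0.63), O2-C4 measures 1.74 Å (0.71). At 73% of that stretch the path is not yet at its end: the energy there lies 26.3 kcal/mol above the minimum at the product end of the path. For the whole step the calculation finds a reaction energy of -25.5 kcal/mol in electronic energy between the minima at the two ends of the path at B3LYP-D3(BJ)/def2-SVP in the gas phase.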